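`[N-:7]=[N+:1]=[O:6].CC(=O)O[C:3]1=[CH:4]CCC1`

Which bonds have to be made and which broken between N7, O6, C3 and C4? Look at the step: `[N-:7]=[N+:1]=[O:6].CC(=O)O[C:3]1=[CH:4]CCC1>>CC(=O)O[C@:3]12CCC[C@H:4]1[O:6][N:1]=[N:7]2`. The step drawn here, read from left to right, is a 1,3-dipolar cycloaddition of nitrous oxide to an alkene.

On the left stand two molecules. Nitrous oxide is a chain of three atoms, N7, N1 and O6, with N1 in the middle, drawn with a formal plus charge on N1 and a formal minus charge on N7. The alkene is a five-membered carbocycle with one double bond, between C3 and C4, and it is an acetate ester: C3 carries the acetate oxygen, and C4 carries one hydrogen. What is new on the right? O6-C4 forms, and N7-C3 forms. And what is gone? C4-C3 drops to a single bond, and O6-N1 drops to a single bond. The product is one bicyclic molecule with no formal charges. Its new five-membered ring runs C3, C4, O6, N1, N7 and shares C3-C4 with the carbocycle. The one double bond of that ring joins N1 and N7. What does C3 carry now? The acetate oxygen, N7, C4 and a ring methylene, with no hydrogen. C4 carries O6, C3, a ring methylene and its hydrogen. You find both drawn as stereocentres.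

By reaction energy is meant the difference between the separate, relaxed molecules of the two sides; the energies are electronic, in the gas phase; the geometries come from B3LYP-D3(BJ)/def2-SVP and stay the same at both levels. At M06-2X/def2-TZVP this step's reaction energy is -14.9 kcal/mol; at ωB97M-V/def2-TZVP it is -17.8 kcal/mol, a shift of -2.9 kcal/mol. In this class, with 152 steps counted, the shift has its median at -2.5 kcal/mol; -3.0 kcal/mol to -1.8 kcal/mol holds eight of ten; this step is among those counted and lies inside that span. For a further step in this class, its reaction energy at M06-2X/def2-TZVP less 2.5 kcal/mol stands for the one at ωB97M-V/def2-TZVP, with a margin of 0.7 kcal/mol, as far as that span reaches from the median; such a margin covers the move from one level to the other and says nothing of the error left at the second. Applied to this step, the rule turns -14.9 kcal/mol into -17.4 kcal/mol (less 2.5 kcal/mol); the value computed at ωB97M-V/def2-TZVP is -17.8 kcal/mol; the difference, 0.4 kcal/mol, is inside the margin.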